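`CC(=O)N(C)[C@@H:8]1[CH2:10][C@H:7]2[CH:5]=[CH:1][C@@H:11]1[CH:2]=[CH:9]2`

Let's start with what sits on the board. C8 carries an amide nitrogen, and that nitrogen bears a methyl group and an acetyl group. C10, right next to C8, is a plain methylene carbon. C7 and C11 are the bridgeheads, and three bridges link them: C10 with C8, C5 with C1, C9 with C2. The double bonds of the cage sit in C5-C1 and C2-C9. Here is the step we want to think through: `CC(=O)N(C)[C@@H:8]1[CH2:10][C@H:7]2[CH:5]=[CH:1][C@@H:11]1[CH:2]=[CH:9]2>>CC(=O)N(C)[CH:8]=[CH2:10].[cH:7]1[cH:5][cH:1][cH:11][cH:2][cH:9]1`. The step drawn here, read from left to right, is a retro-Diels-Alder loss of an alkene from a bicyclooctadiene to an arene. Two bonds break, C7-C10 and C11-C8. C8-C10 rises to a double bond, and the six-membered ring of C7, C5, C1, C11, C2 and C9 is left as benzene.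

Before any numbers, we set down a blind forecast made from these structures. The forecaster reasoned that the forming benzene ring and the release of the cage should make the step strongly downhill, and that the transition state should therefore stay in the central region. The forecaster reasoned that the nitrogen on C8 could stabilise the electron density left at that carbon as C11-C8 lengthened. The density at C11 would spread over the forming ring, while C7-C10 would have no such help, though here the forecaster was mistaken: density at C7 can spread over the ring in the same way, and only the nitrogen sets the two bonds apart. It expected C11-C8 to run ahead of C7-C10 in a clearly asynchronous transition state. It pictured a single stage with no intermediate, and C7-C10 would go in the same descent. The forecaster reasoned that the barrier should reflect two carbon-carbon single bonds cleaved with only partial ring stabilisation at the transition state, and that the nitrogen should lower it somewhat.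

Now to the path. By bond order is meant the Wiberg bond order in the IAO basis, by charge the IAO charge. Barriers are counted from the minimum at the reactant end of the path; unless something else is named they are given in electronic energy, in the gas phase, at B3LYP-D3(BJ)/def2-SVP. We watch C7-C10 and C11-C8: 4% into the stretch of the path in which the bonds change, the electronic energy at B3LYP-D3(BJ)/def2-SVP in the gas phase stands at 7.9 kcal/mol above the minimum at the reactant end of the path; C7-C10 is 1.62 Å long (bond order 0.92), C11-C8 is 1.79 Å long (0.83).

Where does the transition state lie? The transition state comes at 45% of the stretch of the path in which the bonds change. As for its place, the blind forecast that the transition state would be central holds: judged by how far the bond changes have come, the transition state is central. Now C7-C10 and C11-C8 at the saddle point: 45% into the stretch of the path in which the bonds change, the electronic energy at B3LYP-D3(BJ)/def2-SVP in the gas phase stands at 25.6 kcal/mol above the minimum at the reactant end of the path; C7-C10 is 1.97 Å long (bond order 0.56), C11-C8 is 2.20 Å long (0.41). At 45% of that stretch the path is not yet at its end: the energy there lies 42.6 kcal/mol above the minimum at the product end of the path. The calculation gives a reaction energy in electronic energy between the minima at the two ends of the path at B3LYP-D3(BJ)/def2-SVP in the gas phase that comes to -17.0 kcal/mol.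

How high is the climb? We find a barrier in electronic energy above the minimum at the reactant end of the path at B3LYP-D3(BJ)/def2-SVP in the gas phase that comes to 25.6 kcal/mol. Beside it stands a barrier in electronic energy above the minimum at the reactant end of the path at ωB97M-V/def2-TZVP//B3LYP-D3(BJ)/def2-SVP in the gas phase that comes to 32.9 kcal/mol. The blind forecast of 31.0 kcal/mol for the barrier in electronic energy above the minimum at the reactant end of the path at B3LYP-D3(BJ)/def2-SVP in the gas phase was 5.4 kcal/mol too high. The blind forecast that the path would run in one stage holds: the path runs in one stage.

Now the midpoints of the two breaking bonds. C7-C10 reaches half of its change at 50% of the stretch of the path in which the bonds change, and C11-C8 reaches half of its change at 41% of that stretch. The blind forecast that C11-C8 would change before C7-C10 along the path has the numbers leaning in its favour: they put C11-C8 ahead, though not by enough on every measure for a firm call.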